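`C=CC[N:7]=[N+:3]=[N-:4].C1COC([C:6]#[CH:5])O1`

We have two bonds to make, N7-C5 and N4-C6, and the board carries the reaction as drawn: `C=CC[N:7]=[N+:3]=[N-:4].C1COC([C:6]#[CH:5])O1>>C=CC[n:7]1[n:3][n:4][c:6](C2OCCO2)[cH:5]1`. As drawn, from left to right, this step is a 1,3-dipolar cycloaddition of an azide to an alkyne.

Let us read the left side slowly. In `C=CC[N:7]=[N+:3]=[N-:4]` the three nitrogens stand in a row, N7, N3, N4, with the positive formal charge on N3 and the negative one on N4. N7 is the nitrogen that carries the carbon chain, and that chain ends in a carbon-carbon double bond, which stands unchanged on both sides of the arrow. In `[CH:5]#[C:6]C1OCCO1` the triple bond runs between C5 and C6. C5 is the terminal carbon and bears a hydrogen, while C6 bears the ring with two oxygens.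

Now the right side. Here `C=CC[n:7]1[cH:5][c:6](C2OCCO2)[n:4][n:3]1` holds a five-membered ring of N7, N3, N4, C6 and C5. Each partner brings its share: N7, N3 and N4 from the one side, C5 and C6 from the other. The chain stays on N7, the ring with two oxygens stays on C6, and the hydrogen stays on C5. So N7 has to find C5, and N4 has to find C6. Nothing is drawn as breaking: N7-N3, N3-N4 and C5-C6 stay connected, now as bonds of the new ring.

To follow these atoms along the path, we need our conventions on the board. Unless something else is named, an energy here is an electronic energy at B3LYP-D3(BJ)/def2-SVP in the gas phase and a barrier is counted from the complex of the two partners. By bond order is meant the Wiberg bond order in the IAO basis. The path has a single stage.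

Take the pairs N7 and C5, N4 and C6, on the way up. Once 24% of the stretch of the path in which the bonds change lies behind, the electronic energy at B3LYP-D3(BJ)/def2-SVP in the gas phase has come to 18.1 kcal/mol above the complex of the two partners; N7-C5 measures 2.25 Å (bond order 0.21), N4-C6 measures 2.26 Å (0.21).

Where does the transition state lie? The transition state lies at 30% of the stretch of the path in which the bonds change. How far have the bond changes come there? Judged by how far the bond changes have come at the transition state, 21% on average (under 40% early, over 60% late), the transition state is early; the per cent of the stretch says where it lies on the way, which is another measure. How high is that saddle point above the two partners? The calculation arrives at a barrier that comes to 18.5 kcal/mol in electronic energy above the complex of the two partners at B3LYP-D3(BJ)/def2-SVP in the gas phase. Beside it we write a barrier that comes to 21.9 kcal/mol in electronic energy above the complex of the two partners at ωB97M-V/def2-TZVP//B3LYP-D3(BJ)/def2-SVP in the gas phase.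

Now we move on along the path, past the saddle point, and keep our eyes on the same atoms, N7 and C5, N4 and C6. Once 98% of the stretch of the path in which the bonds change lies behind, the electronic energy at B3LYP-D3(BJ)/def2-SVP in the gas phase has come to 51.8 kcal/mol below the complex of the two partners; N7-C5 measures 1.45 Å (bond order 1.18), N4-C6 measures 1.41 Å (1.25).

At 98% of that stretch the path is not yet at its end: the energy there lies 20.3 kcal/mol above the minimum at the product end of the path. For the step we have a reaction energy that comes to -72.1 kcal/mol in electronic energy between the minima at the two ends of the path at B3LYP-D3(BJ)/def2-SVP in the gas phase.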